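In `CCC(=O)[C@H:9]1[CH2:4][C:5](OC)=[N:8]1>>CCC(=O)/[CH:9]=[N:8]\[C:5](OC)=[CH2:4]`, C4-C9 is the one bond that breaks, and every other change is a change of bond order between atoms already joined. As drawn, from left to right, this step is a four-electron ring opening of a 1-azetine.

The reactant is a four-membered ring of three carbons and one nitrogen, which runs from C9 to C4, on to C5 and N8, and back to C9. One double bond stands in this ring, between C5 and N8, and the other three ring bonds are single. C9 is the one stereocentre of the molecule. It bears a hydrogen and, outside the ring, the carbonyl carbon of a propanoyl group, and this ketone group has no atom on the list of changing bonds. C4 is a methylene carbon, with two hydrogens and no other group, bonded to C9 and to C5. C5 has no hydrogen and bears a methoxy group through its oxygen. N8 bears neither hydrogen nor substituent, and its two ring neighbours, C5 and C9, are its only connections.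

C4-C9 breaks, and the ring opens to a chain. C4-C5 rises to a double bond, N8-C9 rises to a double bond, and C5-N8 drops to a single bond. No atom gains a new neighbour, and no hydrogen moves. The product has a methylene end at C4, double-bonded to C5, which keeps its methoxy group. N8 now links two double bonds, and C9, no longer a stereocentre, bears its hydrogen and the propanoyl group on a new carbon-nitrogen double bond.

Counted from the reactant at its lowest located minimum: electronic energies, gas phase, geometries from B3LYP-D3(BJ)/def2-SVP throughout. This step's barrier reads 36.3 kcal/mol at B3LYP/def2-SVP and 34.5 kcal/mol at B3LYP-D3(BJ)/def2-SVP, a move by -1.8 kcal/mol. The 328 steps of its class computed alike show -0.3 kcal/mol in the median for that change, eight of ten between -1.3 kcal/mol and +0.3 kcal/mol: this step lies under the lower end of that span. Between B3LYP/def2-SVP and B3LYP-D3(BJ)/def2-SVP the class's median move is small, -0.3 kcal/mol: on a next step of this class computed alike it is the allowance that counts: 1.0 kcal/mol around the barrier at B3LYP/def2-SVP with the median added, as in eight of ten or more of these steps. Tried on this step: 36.0 kcal/mol expected, 34.5 kcal/mol found at B3LYP-D3(BJ)/def2-SVP: off by 1.5 kcal/mol, outside the allowance.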